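Frontier orbitals come first, and the two molecules need names: partner A is `[CH2:4]=[N+:8]([O-:9])c1ccccc1`, which bears C4, N8 and O9, and partner B is `C/[CH:7]=[CH:3]/[N+](=O)[O-]`, which bears C3 and C7. Partner A brings the HOMO of partner A at -6.2 eV at B3LYP-D3(BJ)/def2-SVP and the LUMO of partner A at -1.6 eV at B3LYP-D3(BJ)/def2-SVP. Partner B brings the HOMO of partner B at -8.0 eV at B3LYP-D3(BJ)/def2-SVP and the LUMO of partner B at -2.4 eV at B3LYP-D3(BJ)/def2-SVP. Which filled orbital pairs with which empty one? Setting each against the other, the gap from the HOMO of partner A to the LUMO of partner B at B3LYP-D3(BJ)/def2-SVP, 3.7 eV, is smaller than the gap from the HOMO of partner B to the LUMO of partner A at B3LYP-D3(BJ)/def2-SVP, 6.4 eV.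

The reaction as drawn is `c1ccc([N+:8](=[CH2:4])[O-:9])cc1.C/[CH:7]=[CH:3]/[N+](=O)[O-]>>C[C@@H:7]1[O:9][N:8](c2ccccc2)[CH2:4][C@H:3]1[N+](=O)[O-]`. As drawn, from left to right, this step is a 1,3-dipolar cycloaddition of a nitrone to an alkene.

Now read the drawing. C4 is the methylene end of partner A and is doubly bonded to N8, which also carries O9 and the phenyl ring. In partner B, C3 bears the nitro group and is doubly bonded to C7, which bears the methyl group. Two bonds must form, C4-C3 and O9-C7, and these close a five-membered ring. C4-N8 drops to a single bond, and C3-C7 drops to a single bond. What does the crossing point look like, how far has each bond come there, and how high is the climb?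

The saddle point has a single imaginary frequency of 352i cm-1, and the path has a single stage. The optimised structure has C4-C3 at 2.28 Å and O9-C7 at 2.00 Å at the transition state. For comparison, the path ends with C4-C3 at 1.54 Å at the product end of the path and O9-C7 at 1.45 Å.

The charges are IAO charges and the bond orders are of Wiberg's kind, in the IAO basis, at B3LYP-D3(BJ)/def2-SVP. How far have the new bonds come? C4-C3 has covered 32% of the way to its product bond order at the transition state, and O9-C7 has covered 41% of the way to its product bond order. On average the two forming bonds stand at 36% of their change in bond order, and the transition state is early. And the bonds of the two partners? The same structure shows a bond order of 1.41 for C4-N8 at the transition state, a bond order of 1.41 for C3-C7 and a bond order of 1.18 for N8-O9.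

Which partner gives electrons? Partner A has given up 0.08 e of charge at the transition state, and partner B has taken up 0.08 e of charge at the transition state.

On to the energies: the level is M06-2X/def2-TZVP//B3LYP-D3(BJ)/def2-SVP in the gas phase, the energies are given in free energy (harmonic, 1 M) and a barrier is counted from the complex of the two partners, unless something else is named. How high is the climb? The step has to clear a 16.0 kcal/mol barrier above the complex of the two partners, in free energy (harmonic, 1 M) at M06-2X/def2-TZVP//B3LYP-D3(BJ)/def2-SVP in the gas phase. Where does it end? The calculation closes the step with a reaction energy of -22.8 kcal/mol between the minima at the two ends of the path, in free energy (harmonic, 1 M) at M06-2X/def2-TZVP//B3LYP-D3(BJ)/def2-SVP in the gas phase.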